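`c1ccc([C:4]#[N+:7][S-:2])cc1.COC(=O)[CH:8]=[CH2:9]`

Study notes on this step. C4 carries the phenyl ring in `c1ccc([C:4]#[N+:7][S-:2])cc1`, N7 is its neighbour, and S2 is the terminal atom of the chain. Formal charges as drawn: plus on N7, minus on S2. In `COC(=O)[CH:8]=[CH2:9]`, C8 carries the ester group and C9 is the methylene end, with the double bond joining the two. That gives me a three-atom unit, C4, N7 and S2, on one molecule and a two-atom unit, C8 and C9, on the other.

The drawn product is `COC(=O)[C@H:8]1[S:2][N:7]=[C:4](c2ccccc2)[CH2:9]1`. Reading it atom by atom: S2 is now bonded to C8, the carbon with the ester group, and C4 is bonded to C9, the old methylene end. Going round the ring gives C8, S2, N7, C4, C9 and back to C8, which makes five ring atoms.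

What has to change to get there? C4-C9 forms and S2-C8 forms, in the same step. C4-N7 drops to a double bond, and C9-C8 drops to a single bond. The sulfur-nitrogen bond is single on both sides as drawn. No hydrogen moves: C8 keeps its one and C9 its two. Both formal charges are gone in the drawn product. C8 now holds four different groups, hydrogen, the ester group, S2 and C9, and it is the one stereocentre of the product. The transition state in the calculation is the one with the ester carbonyl group s-cis to the reacting C9-C8 double bond.

How high is the barrier for joining these two molecules?

Each number in a solvent rests on single points at the gas-phase geometries, in electronic energy at B3LYP-D3(BJ)/def2-SVP, and is set against the gas phase; the barrier is counted from the complex of the two partners; up to 0.5 kcal/mol counts as about the same. For this saddle point the calculation gives a barrier of 11.7 kcal/mol in the gas phase. C4 and C9 are the atoms of one new bond, S2 and C8 those of the other. With the conductor-like model, acetonitrile lowers the barrier by 0.7 kcal/mol; toluene lowers it by 0.5 kcal/mol: the second counts as about the same as in the gas phase. With SMD, acetonitrile lowers the barrier by 1.0 kcal/mol; toluene lowers it by 0.6 kcal/mol. The ester group stays on C8 throughout the step. The conductor-like model and SMD lie within 0.5 kcal/mol of each other in the barrier, for each solvent. The phenyl ring stays on C4 throughout the step. Charges are IAO charges. The labelled atoms are S2, N7 and C4 of the three-atom unit and C8 and C9 of the old double bond: C4-C9 and S2-C8 form at them, C4-N7 drops to a double bond and C9-C8 drops to a single bond. The labelled atoms bear about as much charge, whatever its sign, at the transition state as at the reactant end of the path. Take 100 steps computed alike whose labelled atoms bear about as much charge, signs aside, at the transition state: acetonitrile in the conductor-like model lowers the barrier in 51 of them, leaves it about the same in 33 and raises it in 16; this step is among the 51 with the lower barrier; in SMD acetonitrile lowers this step's barrier.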